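Question: for the cycloaddition `C[N-:9][N+:7]#[C:2]C(F)(F)F.CC(=O)N[CH:3]=[CH2:1]>>CC(=O)N[C@@H:3]1[N:9](C)[N:7]=[C:2](C(F)(F)F)[CH2:1]1`, what does "the barrier" of its one saddle point amount to, and from which starting point is it counted?

The reacting atoms form a ring of five at the transition state: C1, C2, N7, N9 and C3. The fragment C2, N7, N9 comes from `C[N-:9][N+:7]#[C:2]C(F)(F)F`, where C2 carries the trifluoromethyl group and N9 a methyl group and the formal negative charge, while N7 bears the formal positive charge. The pair C1, C3 comes from `[CH2:1]=[CH:3]NC(C)=O`, where C1 is the methylene end and C3 carries the acetamide nitrogen. Two bonds form: C2-C1 is a new bond, and N9-C3 is a new bond. Inside the partners, C2-N7 is drawn triple in the reactant and double in the product, and C1-C3 drops to a single bond. What results is `CC(=O)N[C@H]1CC(C(F)(F)F)=NN1C`, with the acetamide nitrogen on the ring carbon next to the methylated nitrogen.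

Three things are open. How high does the saddle point lie? How does that height depend on the zero of the count? What do other levels and a surrounding medium make of the same geometries?

A convention comes before any value: energies are given in electronic energy at ωB97M-V/def2-TZVP//B3LYP-D3(BJ)/def2-SVP in the gas phase, unless something else is named, and a barrier is counted from the separated molecules. With that zero, the saddle point shows a barrier of 4.3 kcal/mol in electronic energy above the separated molecules at ωB97M-V/def2-TZVP//B3LYP-D3(BJ)/def2-SVP in the gas phase.

Now the starting point. The two molecules can meet in a complex, which is a zero of its own. Counted from it, the calculation finds a barrier of 11.1 kcal/mol in electronic energy above the complex of the two partners at ωB97M-V/def2-TZVP//B3LYP-D3(BJ)/def2-SVP in the gas phase. At the level of the geometries themselves, counted from the complex of the two partners the barrier in electronic energy at B3LYP-D3(BJ)/def2-SVP in the gas phase is 9.1 kcal/mol higher than counted from the separated molecules. The depth of the complex is no sharp number here: in a double-zeta basis close partners borrow each other's basis functions, and that lowers both the complex and the transition state by a few kcal/mol against the separated molecules.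

Next the level of theory, with every structure kept as it is. Side by side, on the geometries optimised at B3LYP-D3(BJ)/def2-SVP, the saddle point's and those of the minima on both sides, the barrier in electronic energy above the separated molecules in the gas phase comes to -1.0 kcal/mol at B3LYP-D3(BJ)/def2-SVP, 3.4 kcal/mol at ωB97X-D/6-311+G(d,p), 2.2 kcal/mol at ωB97X-D/def2-SVP and 4.3 kcal/mol at ωB97M-V/def2-TZVP. Set against the geometry's own level, going from B3LYP-D3(BJ)/def2-SVP to ωB97X-D/def2-SVP//B3LYP-D3(BJ)/def2-SVP, in electronic energy in the gas phase, raises the barrier, counted from the separated molecules, by 3.2 kcal/mol. Likewise, going from B3LYP-D3(BJ)/def2-SVP to ωB97X-D/6-311+G(d,p)//B3LYP-D3(BJ)/def2-SVP, in electronic energy in the gas phase, raises the barrier, counted from the separated molecules, by 4.4 kcal/mol.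

The medium is treated at the end, with two continuum models for each of two solvents. For toluene, going from the gas phase to a conductor-like polarizable continuum model of toluene at B3LYP-D3(BJ)/def2-SVP, in electronic energy, raises the barrier, counted from the separated molecules, by 1.4 kcal/mol. In the other model of the same solvent, going from the gas phase to the SMD (solvation model based on density) continuum model of toluene at B3LYP-D3(BJ)/def2-SVP, in electronic energy, raises the barrier, counted from the separated molecules, by 1.2 kcal/mol. For acetonitrile, going from the gas phase to a conductor-like polarizable continuum model of acetonitrile at B3LYP-D3(BJ)/def2-SVP, in electronic energy, raises the barrier, counted from the separated molecules, by 2.5 kcal/mol. Finally, going from the gas phase to the SMD (solvation model based on density) continuum model of acetonitrile at B3LYP-D3(BJ)/def2-SVP, in electronic energy, raises the barrier, counted from the separated molecules, by 2.2 kcal/mol.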